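`C[CH2:3][OH:4].COC[C:7](c1ccc(Br)cc1)=[O:2]`

The question: how high is the barrier of the step below, and what does its saddle point give at other levels of theory?

C7 is a carbonyl carbon: it bears a para-bromophenyl ring and a methoxymethyl group, and a double bond joins it to O2. In the partner molecule, C3 bears a methyl group, the hydroxyl oxygen O4 and H3, and O4 bears H4. The reaction as drawn is `C[CH2:3][OH:4].COC[C:7](c1ccc(Br)cc1)=[O:2]>>C[CH:3]=[O:4].COC[C@H:7](c1ccc(Br)cc1)[OH:2]`. The step drawn here, read from left to right, is an uncatalysed transfer of two hydrogens from an alcohol to a carbonyl group.

Read from the drawing, H3 passes from C3 to C7, and H4 passes from O4 to O2. The bonds H3-C3 and O4-H4 break, and H3-C7 and H4-O2 form. C3-O4 rises to a double bond and C7-O2 drops to a single bond.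

The saddle point and the minima on both sides were optimised at B3LYP-D3(BJ)/def2-SVP, and each further level here is a single point on those geometries. How high is the barrier at the geometry's own level, and what separates the two sides? Here the level is B3LYP-D3(BJ)/def2-SVP in the gas phase, energies are told in electronic energy and a barrier is measured from the separated molecules, save where something else is named. The climb comes out as a barrier of 21.6 kcal/mol above the separated molecules, in electronic energy at B3LYP-D3(BJ)/def2-SVP in the gas phase. Between the two sides the calculation places a 1.5 kcal/mol reaction energy between the separate, relaxed molecules of the two sides, in electronic energy at B3LYP-D3(BJ)/def2-SVP in the gas phase.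

What do the numbers become with the dispersion term taken out and the basis set left as it stands? That level has a barrier of 27.4 kcal/mol above the separated molecules, in electronic energy at B3LYP/def2-SVP//B3LYP-D3(BJ)/def2-SVP in the gas phase. For the two sides it has a 0.9 kcal/mol reaction energy between the separate, relaxed molecules of the two sides, in electronic energy at B3LYP/def2-SVP//B3LYP-D3(BJ)/def2-SVP in the gas phase. In electronic energy in the gas phase, the change from B3LYP-D3(BJ)/def2-SVP to B3LYP/def2-SVP//B3LYP-D3(BJ)/def2-SVP raises the barrier, counted from the separated molecules, by 5.8 kcal/mol.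

The next two levels keep the functional and the dispersion term of the geometry's level and change the basis set. What does B3LYP-D3(BJ)/6-31G(d) give? The answer is a barrier of 24.9 kcal/mol above the separated molecules, in electronic energy at B3LYP-D3(BJ)/6-31G(d)//B3LYP-D3(BJ)/def2-SVP in the gas phase, and beside it stands a 2.4 kcal/mol reaction energy between the separate, relaxed molecules of the two sides, in electronic energy at B3LYP-D3(BJ)/6-31G(d)//B3LYP-D3(BJ)/def2-SVP in the gas phase. In electronic energy in the gas phase, the change from B3LYP-D3(BJ)/def2-SVP to B3LYP-D3(BJ)/6-31G(d)//B3LYP-D3(BJ)/def2-SVP raises the barrier, counted from the separated molecules, by 3.3 kcal/mol.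

And B3LYP-D3(BJ)/def2-TZVP? Here the climb comes out as a barrier of 26.4 kcal/mol above the separated molecules, in electronic energy at B3LYP-D3(BJ)/def2-TZVP//B3LYP-D3(BJ)/def2-SVP in the gas phase, and the two sides show a 1.4 kcal/mol reaction energy between the separate, relaxed molecules of the two sides, in electronic energy at B3LYP-D3(BJ)/def2-TZVP//B3LYP-D3(BJ)/def2-SVP in the gas phase. In electronic energy in the gas phase, the change from B3LYP-D3(BJ)/def2-SVP to B3LYP-D3(BJ)/def2-TZVP//B3LYP-D3(BJ)/def2-SVP raises the barrier, counted from the separated molecules, by 4.8 kcal/mol.

Two levels remain. PBE0-D3(BJ)/def2-TZVP changes the functional and the basis set at once. What does it give? The calculation arrives at a barrier of 23.1 kcal/mol above the separated molecules, in electronic energy at PBE0-D3(BJ)/def2-TZVP//B3LYP-D3(BJ)/def2-SVP in the gas phase, with a 0.8 kcal/mol reaction energy between the separate, relaxed molecules of the two sides, in electronic energy at PBE0-D3(BJ)/def2-TZVP//B3LYP-D3(BJ)/def2-SVP in the gas phase. In electronic energy in the gas phase, the change from B3LYP-D3(BJ)/def2-SVP to PBE0-D3(BJ)/def2-TZVP//B3LYP-D3(BJ)/def2-SVP raises the barrier, counted from the separated molecules, by 1.5 kcal/mol.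

ωB97X-D/def2-SVP keeps the basis set of the geometry's level and changes the functional. What stands there? The saddle point has a barrier of 25.0 kcal/mol above the separated molecules, in electronic energy at ωB97X-D/def2-SVP//B3LYP-D3(BJ)/def2-SVP in the gas phase, and the two sides have a 0.6 kcal/mol reaction energy between the separate, relaxed molecules of the two sides, in electronic energy at ωB97X-D/def2-SVP//B3LYP-D3(BJ)/def2-SVP in the gas phase. In electronic energy in the gas phase, the change from B3LYP-D3(BJ)/def2-SVP to ωB97X-D/def2-SVP//B3LYP-D3(BJ)/def2-SVP raises the barrier, counted from the separated molecules, by 3.4 kcal/mol.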